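What could the forecaster see, and what not? It saw the two structures, the bonds that change and the question asked; it saw no energy, no length and no charge of the calculation. The step as drawn is `C=C/[C:5](c1ncco1)=[CH:3]\[CH:8]=[CH:9]/[CH3:6]>>C=C[C@H:5](c1ncco1)/[CH:3]=[CH:8]\[CH:9]=[CH2:6]`.

As drawn, from left to right, this step is a [1,5]-sigmatropic hydrogen shift.

What can be read off the drawing? C6 is the methyl carbon at one end of the chain C6, C9, C8, C3, C5. C5, at the other end, bears a vinyl group and a five-membered ring with one oxygen and one nitrogen. H6 leaves C6 and arrives on C5: H6-C6 breaks and H6-C5 forms. C6-C9 and C8-C3 each rise to a double bond, while C9-C8 and C3-C5 each drop to a single bond.

What can be reasoned from that alone? The forecaster pictured a cyclic arrangement with the hydrogen roughly midway between the two end carbons. The forecaster reasoned that the vinyl group and the ring on C5 would lose their conjugation with the chain, so the step should be mildly uphill. That should shift the transition state somewhat toward the product side. The forming H6-C5 should then be a little shorter than in a symmetric case, and the breaking H6-C6 should be a little longer. The forecaster concluded that the position would still be central. For the height, the forecaster reasoned from the intrinsic barrier of an open-chain parent. The groups on C5 should supply a little stabilization, and the uphill character should add to the height.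

What has to be known first? Distances, and a scale to judge them by. For scale, the calculation has H6-C6 at 1.10 Å at the reactant end of the path and H6-C5 at 1.11 Å at the product end of the path. Where does the hydrogen stand between these? The optimised structure has H6-C5 at 1.44 Å at the transition state. The forecast of 1.42 Å for H6-C5 was 0.02 Å too short, which counts as a hit. Its partner on the other side is H6-C6 at 1.45 Å. The forecast of 1.46 Å for H6-C6 was 0.01 Å too long, which counts as a hit.

Distances alone leave open how far each bond has changed, and for that one needs bond orders. The bond orders are of Wiberg's kind, in the IAO basis and the charges are IAO charges, at B3LYP-D3(BJ)/def2-SVP. The calculation finds an H6-C5 bond order of 0.44 at the transition state and an H6-C6 bond order of 0.44. The chain carries a C6-C9 bond order of 1.46 and a C8-C3 bond order of 1.58. Its other two bonds carry a C9-C8 bond order of 1.34 and a C3-C5 bond order of 1.21.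

How far along does that put the step? H6-C5 has made 49% of its change in bond order, and H6-C6 has made 54% of its change in bond order. On average the two forming and breaking bonds stand at 52% of their change in bond order. On the look of the structure, the blind forecast that the transition state would be central holds: this is a central transition state.

Is there any hidden stage along the way? Along the path H6-C6 and H6-C5 change together, and the path runs in one stage. What motion crosses the barrier top? The computed structure has a single imaginary frequency of 1514i cm-1. H6-C5 makes up 53% of the stretching of the two forming and breaking bonds in the imaginary mode, and H6-C6 makes up 47% of the stretching of the two forming and breaking bonds in the imaginary mode.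

Does charge travel with the hydrogen? The migrating atom appears as H6 with a charge of 0.14 e at the reactant end of the path and H6 with a charge of 0.15 e at the transition state. The carbon it leaves appears as C6 with a charge of -0.39 e at the reactant end of the path and C6 with a charge of -0.34 e at the transition state. The carbon it reaches appears as C5 with a charge of -0.03 e at the reactant end of the path and C5 with a charge of -0.10 e at the transition state.

Now the energies, and they need a convention. Energies are given in electronic energy at ωB97M-V/def2-TZVP//B3LYP-D3(BJ)/def2-SVP in the gas phase and a barrier is counted from the reactant at its lowest located minimum, unless something else is named. How do the two ends of the step compare? The calculation has a reaction energy that comes to 7.4 kcal/mol in electronic energy between the reactant and the product, each at its lowest located minimum at ωB97M-V/def2-TZVP//B3LYP-D3(BJ)/def2-SVP in the gas phase.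

Does the surrounding medium move the height? At B3LYP-D3(BJ)/def2-SVP, in electronic energy, the SMD (solvation model based on density) continuum model of acetonitrile in place of the gas phase moves the barrier, counted from the reactant at its lowest located minimum, by 0.5 kcal/mol: the two values count as about the same. At B3LYP-D3(BJ)/def2-SVP, in electronic energy, the SMD (solvation model based on density) continuum model of toluene in place of the gas phase moves the barrier, counted from the reactant at its lowest located minimum, by 0.5 kcal/mol: the two values count as about the same.

Last comes the height itself, and a sceptic asks how much it depends on the method. The barrier in electronic energy above the reactant at its lowest located minimum in the gas phase, always with the saddle point and the minima on both sides as optimised at B3LYP-D3(BJ)/def2-SVP, comes to 41.5 kcal/mol at B3LYP-D3(BJ)/def2-SVP, 41.9 kcal/mol at B3LYP-D3(BJ)/def2-TZVP, 42.2 kcal/mol at M06-2X/6-31G(d), 41.1 kcal/mol at ωB97X-D/def2-SVP and 41.3 kcal/mol at ωB97M-V/def2-TZVP. The blind forecast of 37.0 kcal/mol for the barrier in electronic energy above the reactant at its lowest located minimum at ωB97M-V/def2-TZVP//B3LYP-D3(BJ)/def2-SVP in the gas phase was 4.3 kcal/mol too low.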